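Let us put the step on the board: `CC[S@:2](=O)C(F)F.C1CC1[C:5](=[O:7])[O:3][OH:4]>>CC[S@:2](=O)(C(F)F)=[O:4].C1CC1[C:5]([OH:7])=[O:3]`. We read the left side atom by atom. S2 carries an ethyl group, a difluoromethyl group and one oxygen. The other partner has a cyclopropane ring, three carbons joined in a loop. That ring is bonded to C5, and C5 bears the doubly bonded O7 and the singly bonded O3. O3 is joined to O4, and O4 carries H4.

Now the right side. S2 has gained O4 as a second oxygen, and the former H4 now stands on O7. Two bonds form, S2-O4 and H4-O7. Two break, O4-O3 and O4-H4. In the drawing, C5-O7 drops to a single bond and O3-C5 rises to a double bond.

The step drawn here, read from left to right, is an oxidation of a sulfoxide to a sulfone by a peracid. The barrier is computed for the neutral sulfoxide and the neutral peracid in the gas phase, so it gives no rate, and this step alone does not show how a sulfoxide compares with its sulfide.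

The saddle point of this step can be quoted as several numbers. How high is it? From which zero do we count? What becomes of the number when the structures stay and the energy method changes?

We fix a convention here: the level is ωB97M-V/def2-TZVP//B3LYP-D3(BJ)/def2-SVP in the gas phase, the energies are given in electronic energy and a barrier is counted from the separated molecules, unless something else is named. The calculation gives a barrier of 22.2 kcal/mol at ωB97M-V/def2-TZVP//B3LYP-D3(BJ)/def2-SVP in the gas phase, in electronic energy, above the separated molecules.

Now the other zero. The reactant end of the path has a minimum of its own, where the two partners have come together. That starting point brings a barrier of 26.5 kcal/mol at ωB97M-V/def2-TZVP//B3LYP-D3(BJ)/def2-SVP in the gas phase, in electronic energy, above the complex of the two partners. How far apart do the two zeros lie at the level of the geometries? Counted from the complex of the two partners the barrier in electronic energy at B3LYP-D3(BJ)/def2-SVP in the gas phase is 9.0 kcal/mol higher than counted from the separated molecules. The depth of the complex is no sharp number here: in a double-zeta basis close partners borrow each other's basis functions, and that lowers both the complex and the transition state by a few kcal/mol against the separated molecules.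

We turn to the energy method, and the structures stay where they are on the board. One set of structures, the saddle point and the minima on both sides as optimised at B3LYP-D3(BJ)/def2-SVP, gives a barrier in electronic energy above the separated molecules in the gas phase of 8.9 kcal/mol at B3LYP-D3(BJ)/def2-SVP, 12.8 kcal/mol at B3LYP/6-31G(d), 24.7 kcal/mol at M06-2X/6-311+G(d,p), 20.9 kcal/mol at ωB97X-D/6-311+G(d,p) and 22.2 kcal/mol at ωB97M-V/def2-TZVP. We take the shifts one column at a time. In the second column, with B3LYP-D3(BJ)/def2-SVP as the reference, B3LYP/6-31G(d)//B3LYP-D3(BJ)/def2-SVP gives a barrier, counted from the separated molecules, that is 3.9 kcal/mol higher, in electronic energy in the gas phase. In the third, with B3LYP-D3(BJ)/def2-SVP as the reference, M06-2X/6-311+G(d,p)//B3LYP-D3(BJ)/def2-SVP gives a barrier, counted from the separated molecules, that is 15.8 kcal/mol higher, in electronic energy in the gas phase. In the fourth, with B3LYP-D3(BJ)/def2-SVP as the reference, ωB97X-D/6-311+G(d,p)//B3LYP-D3(BJ)/def2-SVP gives a barrier, counted from the separated molecules, that is 12.0 kcal/mol higher, in electronic energy in the gas phase.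

Where does the step lead? The path shows a -55.9 kcal/mol reaction energy at B3LYP-D3(BJ)/def2-SVP in the gas phase, in electronic energy, between the minima at the two ends of the path. It also shows a -71.4 kcal/mol reaction energy at ωB97M-V/def2-TZVP//B3LYP-D3(BJ)/def2-SVP in the gas phase, in electronic energy, between the minima at the two ends of the path.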